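Look at the two molecules as drawn, you at the back as well. The diene is `Br/[CH:6]=[CH:9]/[CH:4]=[CH2:2]`, a chain of four carbons running C6, C9, C4, C2, with bromine on C6 and a plain methylene end at C2. The alkene is `COC(=O)[C:5](F)=[CH2:3]`: C5 carries both the fluorine and the ester group, and C3 is a methylene end. Which bonds must change? C2-C3 forms and C6-C5 forms, so a ring closes. C2-C4 drops to a single bond, and C9-C6 drops to a single bond, and so does C3-C5. C4-C9 rises to a double bond. The product is `COC(=O)[C@@]1(F)CCC=C[C@H]1Br`, where the carbon bearing bromine stands next to the carbon bearing fluorine and the ester group. At the transition state the reacting atoms form a ring of six atoms, in the endo shape, with the ester's carbonyl group s-cis to the C3-C5 double bond.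

What would one say from the structures alone? The forecaster reasoned that the ester group and the fluorine pull electron density out of the alkene. It thought that bromine leaves the diene close to neutral, so the pairing should be of normal demand without special help from the diene. The forecaster argued that the groups on C6 and C5 come close to each other and would take back a part of the electronic benefit. For the reaction energy the forecaster reasoned that trading two pi bonds for two sigma bonds should release much energy, and it expected the neighbouring groups and the ester's lost conjugation to temper that.

Now you need a convention: what follows is electronic energy at ωB97M-V/def2-TZVP on geometries from B3LYP-D3(BJ)/def2-SVP in the gas phase wherever nothing else is named, with each barrier counted from the separated molecules. For this saddle point the calculation finds a barrier of 18.5 kcal/mol in electronic energy above the separated molecules at ωB97M-V/def2-TZVP//B3LYP-D3(BJ)/def2-SVP in the gas phase. On the height of the climb, the blind forecast of 19.0 kcal/mol for the barrier in electronic energy above the separated molecules at ωB97M-V/def2-TZVP//B3LYP-D3(BJ)/def2-SVP in the gas phase was 0.5 kcal/mol too high, which counts as a hit. Across the whole step the computed result is a reaction energy of -49.7 kcal/mol in electronic energy between the separate, relaxed molecules of the two sides at ωB97M-V/def2-TZVP//B3LYP-D3(BJ)/def2-SVP in the gas phase. The blind forecast of -35.0 kcal/mol for the reaction energy in electronic energy between the separate, relaxed molecules of the two sides at ωB97M-V/def2-TZVP//B3LYP-D3(BJ)/def2-SVP in the gas phase was 14.7 kcal/mol too high.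

From where else can you count? The two partners form a complex, and from that zero the same saddle point shows a barrier of 21.1 kcal/mol in electronic energy above the complex of the two partners at ωB97M-V/def2-TZVP//B3LYP-D3(BJ)/def2-SVP in the gas phase. At the geometry's own level, counted from the complex of the two partners the barrier in electronic energy at B3LYP-D3(BJ)/def2-SVP in the gas phase is 4.6 kcal/mol higher than counted from the separated molecules. The depth of the complex is no sharp number here: in a double-zeta basis close partners borrow each other's basis functions, and that lowers both the complex and the transition state by a few kcal/mol against the separated molecules.

What do other levels make of the same geometries? Side by side, the barrier in electronic energy above the separated molecules in the gas phase, always with the saddle point and the minima on both sides as optimised at B3LYP-D3(BJ)/def2-SVP, comes to 10.3 kcal/mol at B3LYP-D3(BJ)/def2-SVP, 8.8 kcal/mol at PBE0-D3(BJ)/def2-SVP, 12.4 kcal/mol at PBE0-D3(BJ)/def2-TZVP and 18.5 kcal/mol at ωB97M-V/def2-TZVP. Against the geometry's own level, going from B3LYP-D3(BJ)/def2-SVP to PBE0-D3(BJ)/def2-SVP//B3LYP-D3(BJ)/def2-SVP, in electronic energy in the gas phase, lowers the barrier, counted from the separated molecules, by 1.4 kcal/mol. With the other basis, going from B3LYP-D3(BJ)/def2-SVP to PBE0-D3(BJ)/def2-TZVP//B3LYP-D3(BJ)/def2-SVP, in electronic energy in the gas phase, raises the barrier, counted from the separated molecules, by 2.1 kcal/mol.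

And a medium around the molecules? For acetonitrile, going from the gas phase to the SMD (solvation model based on density) continuum model of acetonitrile at B3LYP-D3(BJ)/def2-SVP, in electronic energy, moves the barrier, counted from the separated molecules, by 1.0 kcal/mol, which counts as about the same. For toluene, going from the gas phase to the SMD (solvation model based on density) continuum model of toluene at B3LYP-D3(BJ)/def2-SVP, in electronic energy, moves the barrier, counted from the separated molecules, by 0.3 kcal/mol, which counts as about the same.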